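Take the reaction as drawn, `C#[C:5][N:2](N)[C:6](C)=[O:8]>>C#[C:5][O:8]/[C:6](C)=[N:2]/N`: which groups sit on the reacting atoms? N2 carries three: an ethynyl group through C5, an acetyl group through C6, and an amino group. The steps classed with this one are steps that start from one molecule, taken from two public data sets and computed anew; they share one pattern of bonds with it: a carbon-oxygen bond forms, a carbon-nitrogen bond breaks, a carbon-nitrogen single bond becomes a double bond and a carbon-oxygen double bond becomes a single bond. In the steps of one class the same bonds change and the same ones share an atom; the members have at most 10 non-hydrogen atoms.

Now the step itself. C5 is the inner carbon of the ethynyl group, triple-bonded to a terminal carbon that bears one hydrogen. C6 is the carbonyl carbon, bearing a methyl group and the double bond to O8. The amino nitrogen carries no label and bears two hydrogens. The reactant is a neutral open chain, with no formal charge on any atom. What has to happen between these atoms? C5-O8 forms and N2-C5 breaks, while N2-C6 rises to a double bond and C6-O8 drops to a single bond. What shape do the reacting atoms take at the saddle point? N2, C5, O8 and C6 make up a ring of four atoms there. And what is new in the product? It is an open chain in which O8 bears the ethynyl group and C6, and N2 bears the amino group and its double bond to C6.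

Barriers from the minimum at the reactant end of the path, in electronic energy, in the gas phase, on geometries optimised at B3LYP-D3(BJ)/def2-SVP. -1.5 kcal/mol: by so much this step's barrier moves from B3LYP-D3(BJ)/def2-SVP, 60.3 kcal/mol, to ωB97M-V/def2-TZVP, 58.8 kcal/mol. Over 122 steps of the class, computed alike, that change has a median of -1.3 kcal/mol; its middle eight tenths run from -2.6 kcal/mol to +2.0 kcal/mol: this step lies inside that span. The class moves by -1.3 kcal/mol in the median, by less than its allowance; on a single step the median may help or not; for a next step of this class computed alike, add the class's median to its barrier at B3LYP-D3(BJ)/def2-SVP and allow 3.3 kcal/mol either way for the barrier at ωB97M-V/def2-TZVP: it held in eight of ten or more of these steps. With nothing added this step's barriers at B3LYP-D3(BJ)/def2-SVP and at ωB97M-V/def2-TZVP lie 1.5 kcal/mol apart; the class's median added gives a sum of 59.0 kcal/mol, 0.2 kcal/mol away: within the allowance. This step is itself among the 122 steps counted.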